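`[BH3-:5][NH3+:6].C[C@H](F)[CH:7]=[O:8]>>[BH2:5][NH2:6].C[C@H](F)[CH2:7][OH:8]`

`[BH3-:5][NH3+:6].C[C@H](c1ccc(Br)cc1)[CH:7]=[O:8]>>[BH2:5][NH2:6].C[C@H](c1ccc(Br)cc1)[CH2:7][OH:8]`

Taken from left to right as drawn, the one reaction is a transfer of two hydrogens from an amine borane to a carbonyl group and so is the other.

A single group separates the two reactions: the fluoro member has a fluorine atom where the 4-bromophenyl member has a 4-bromophenyl ring. On the left-hand side of each stand the amine borane, in which B5 carries H5 and N6 carries H6, and an aldehyde whose carbonyl group is C7-O8. On the right-hand side stand a molecule in which B5 and N6 each carry two hydrogens and a primary alcohol. In both members the right-hand side has two bonds that the left-hand side lacks, H5-C7 and H6-O8, and two bonds of the left-hand side are gone, B5-H5 and H6-N6. C7-O8 drops to a single bond, and O8 is the oxygen of the hydroxyl group. The changed group has no bond to C7 or O8. It stands on the carbon next to C7, in the aldehyde on the left-hand side and in the alcohol on the right-hand side, and that carbon has no bond that forms or breaks.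

The level B3LYP-D3(BJ)/def2-SVP and the gas phase are common to the four reaction energies; for both members the reaction energy is taken between the separate, relaxed molecules of the two sides, right-hand side less left-hand side; which member has the lower, that is the more negative, reaction energy is said only for differences above 1.0 kcal/mol; structures are not part of the comparison: reactants and products are those of B3LYP-D3(BJ)/def2-SVP, and so are the harmonic frequencies; the conditions behind a free energy are an ideal gas at 1 atm for each molecule, and 298.15 K. In electronic energy the reaction energy of the fluoro member is -26.3 kcal/mol and that of the 4-bromophenyl member -22.6 kcal/mol; the difference comes to 3.7 kcal/mol, and the lower value belongs to the fluoro member. The fluoro member's reaction energy in free energy amounts to -23.6 kcal/mol, the 4-bromophenyl member's to -20.2 kcal/mol; the two differ by 3.4 kcal/mol, with the fluoro member the lower. Run the 4-bromophenyl member's reaction forwards and the fluoro member's backwards, on paper: the energy of that exchange is the 4-bromophenyl member's reaction energy less the fluoro member's. On going from electronic energy to free energy the reaction energy of the fluoro member shifts by +2.7 kcal/mol, the one of the 4-bromophenyl member by +2.4 kcal/mol: the difference goes from +3.7 kcal/mol to +3.4 kcal/mol, a change of 0.3 kcal/mol. In this class, where 271 pairs of 249 reactions are counted, this change of the kind of energy shifts a reaction energy by 2.0 kcal/mol and the difference within a pair by 0.4 kcal/mol, median sizes; in eight pairs out of ten the difference changes by at most 0.8 kcal/mol; for the 198 pairs that can be ranked in electronic energy, the ranking in free energy is the same in 184, reversed in none and too close to call in 14; this pair is part of that count. On a further pair from this class, no correction is applied: the difference in electronic energy is taken over in free energy, and eight times out of ten that misses by 0.8 kcal/mol or less; in 184 of the 198 ranked pairs the lower member stays the same; one reaction energy alone shifts by 2.0 kcal/mol in the median, at least double the 0.4 kcal/mol of a difference; agreement between the two settings is counted; the accuracy of the harmonic treatment is a separate matter. The rule, applied to this pair, misses by 0.3 kcal/mol, within the 0.8 kcal/mol allowed; the ranking is the same both times: the fluoro member lies lower in electronic energy and in free energy.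

How often such an estimate holds was counted on some computed cases of the class; for further cases it may hold less often.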